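I look at the bonds to be made and broken in `C[SiH:9](C)[O:3]/[CH:4]=[CH:1]\[CH:6]=[N:7]\c1ccc(Br)cc1>>C[SiH:9](C)[N:7](c1ccc(Br)cc1)/[CH:6]=[CH:1]\[CH:4]=[O:3]`. N7-Si9 forms. O3-Si9 breaks. The silicon carries two methyl groups and one hydrogen, and it moves between the two ends of the chain O3, C4, C1, C6, N7. C4-O3 rises to a double bond. C6-C1 rises to a double bond. N7-C6 drops to a single bond. C1-C4 drops to a single bond. The ring with the bromine stays on N7 throughout.

The step drawn here, read from left to right, is a 1,5-shift of a silyl group from oxygen to nitrogen.

Now the open questions. How high is the saddle point? Which energy do I mean when I say "the barrier"? Does the number move when I change the kind of energy? From which point do I count it? I settle the convention now: the level is ωB97M-V/def2-TZVP//B3LYP-D3(BJ)/def2-SVP in the gas phase and the energies are given in electronic energy, unless something else is named; a barrier is counted from the reactant at its lowest located minimum.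

I begin with the bare electronic energy. The calculation finds a barrier in electronic energy above the reactant at its lowest located minimum at ωB97M-V/def2-TZVP//B3LYP-D3(BJ)/def2-SVP in the gas phase that comes to 6.8 kcal/mol. Next I add zero-point energy. With it I get a barrier in electronic energy with zero-point energy above the reactant at its lowest located minimum at ωB97M-V/def2-TZVP//B3LYP-D3(BJ)/def2-SVP in the gas phase that comes to 7.1 kcal/mol. Enthalpy is the next kind. I write down a barrier in enthalpy above the reactant at its lowest located minimum at ωB97M-V/def2-TZVP//B3LYP-D3(BJ)/def2-SVP in the gas phase that comes to 6.3 kcal/mol. Then comes free energy, with every vibration harmonic. Here I have a barrier in free energy (harmonic, 1 atm) above the reactant at its lowest located minimum at ωB97M-V/def2-TZVP//B3LYP-D3(BJ)/def2-SVP in the gas phase that comes to 8.9 kcal/mol.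

The soft vibrations are the next matter. The treatment of low modes after Grimme places each vibration's entropy between that of a harmonic oscillator and that of a free rotor, the softer the vibration the closer to the rotor, while zero-point energy and enthalpy stay harmonic. This treatment leaves me with a barrier in free energy (low modes after Grimme, 1 atm) above the reactant at its lowest located minimum at ωB97M-V/def2-TZVP//B3LYP-D3(BJ)/def2-SVP in the gas phase that comes to 8.2 kcal/mol.

The standard state comes next. For the harmonic treatment I take a barrier in free energy (harmonic, 1 M) above the reactant at its lowest located minimum at ωB97M-V/def2-TZVP//B3LYP-D3(BJ)/def2-SVP in the gas phase that comes to 8.9 kcal/mol. For the treatment of low modes I take a barrier in free energy (low modes after Grimme, 1 M) above the reactant at its lowest located minimum at ωB97M-V/def2-TZVP//B3LYP-D3(BJ)/def2-SVP in the gas phase that comes to 8.2 kcal/mol.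

Now the starting point of the count. The left side of the drawing holds one molecule. The minimum at the reactant end of the path is a starting point of its own. Counting from there, I record a barrier in electronic energy above the minimum at the reactant end of the path at ωB97M-V/def2-TZVP//B3LYP-D3(BJ)/def2-SVP in the gas phase that comes to 6.8 kcal/mol.

Where does the step lead? I note a reaction energy of 2.7 kcal/mol in electronic energy between the minima at the two ends of the path at ωB97M-V/def2-TZVP//B3LYP-D3(BJ)/def2-SVP in the gas phase. I also note a reaction energy of 2.3 kcal/mol in electronic energy between the minima at the two ends of the path at B3LYP-D3(BJ)/def2-SVP in the gas phase.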